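In `CS(=O)(=O)[N:1]=[N+:6]=[N-:5].C[C:4](C)=[CH:3]CC#N>>CS(=O)(=O)[N:1]1[N:6]=[N:5][C@@H:3](CC#N)[C:4]1(C)C`, a methylsulfonyl group sits on N1 at one end of the azide, N6 in the middle carries the formal positive charge, and N5 at the other end carries the formal negative charge and no substituent. On the alkene, C4 bears two methyl groups, while C3 bears one hydrogen and a cyanomethyl chain. As drawn, from left to right, this step is a 1,3-dipolar cycloaddition of an azide to an alkene. N1-C4 and N5-C3 form, N1-N6 drops to a single bond, and C4-C3 drops to a single bond. The drawn product holds a five-membered ring of N1, N6, N5, C3 and C4, with the sulfonyl group on N1 and both methyl groups on C4.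

The saddle point and the minima on both sides were optimised at B3LYP-D3(BJ)/def2-SVP in the gas phase, and at the saddle point the reacting atoms form a ring of five atoms. Every other level here is a single point on those structures. How high is the barrier, what is the reaction energy, and how far does each number differ from level to level? For the energies that answer this, unless the sentence names something else, read every energy as electronic energy at B3LYP-D3(BJ)/def2-SVP in the gas phase and every barrier as measured from the separated molecules. The step has a barrier of 8.1 kcal/mol at B3LYP-D3(BJ)/def2-SVP in the gas phase, in electronic energy, above the separated molecules. Its two sides are separated by a reaction energy of -30.4 kcal/mol at B3LYP-D3(BJ)/def2-SVP in the gas phase, in electronic energy, between the separate, relaxed molecules of the two sides.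

What does a change of basis set alone give? The step now has a barrier of 13.7 kcal/mol at B3LYP-D3(BJ)/def2-TZVP//B3LYP-D3(BJ)/def2-SVP in the gas phase, in electronic energy, above the separated molecules. Its two sides are separated by a reaction energy of -20.7 kcal/mol at B3LYP-D3(BJ)/def2-TZVP//B3LYP-D3(BJ)/def2-SVP in the gas phase, in electronic energy, between the separate, relaxed molecules of the two sides. With B3LYP-D3(BJ)/def2-SVP as the reference, B3LYP-D3(BJ)/def2-TZVP//B3LYP-D3(BJ)/def2-SVP gives a barrier, counted from the separated molecules, that is 5.6 kcal/mol higher, in electronic energy in the gas phase.

The next level to ask about is B3LYP/6-31G(d). Here the step has a barrier of 19.9 kcal/mol at B3LYP/6-31G(d)//B3LYP-D3(BJ)/def2-SVP in the gas phase, in electronic energy, above the separated molecules. The two sides are separated by a reaction energy of -17.8 kcal/mol at B3LYP/6-31G(d)//B3LYP-D3(BJ)/def2-SVP in the gas phase, in electronic energy, between the separate, relaxed molecules of the two sides. With B3LYP-D3(BJ)/def2-SVP as the reference, B3LYP/6-31G(d)//B3LYP-D3(BJ)/def2-SVP gives a barrier, counted from the separated molecules, that is 11.8 kcal/mol higher, in electronic energy in the gas phase.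

Which numbers belong to M06-2X/6-31G(d), the remaining level? The step has a barrier of 13.2 kcal/mol at M06-2X/6-31G(d)//B3LYP-D3(BJ)/def2-SVP in the gas phase, in electronic energy, above the separated molecules. The two sides are separated by a reaction energy of -36.8 kcal/mol at M06-2X/6-31G(d)//B3LYP-D3(BJ)/def2-SVP in the gas phase, in electronic energy, between the separate, relaxed molecules of the two sides. With B3LYP-D3(BJ)/def2-SVP as the reference, M06-2X/6-31G(d)//B3LYP-D3(BJ)/def2-SVP gives a barrier, counted from the separated molecules, that is 5.1 kcal/mol higher, in electronic energy in the gas phase. Outside that comparison, ωB97M-V/def2-TZVP, which benchmarks usually find more accurate, gives this step a barrier of 16.3 kcal/mol and a reaction energy of -31.5 kcal/mol on the same geometries.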